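Student: How close can somebody come to the barrier and the transition state of this methyl transfer from the drawn structures alone?

Let us begin with what the forecaster could see, and what not. It saw the two reactants, `CC[C:2](O)=[O:8]` and `C[C:5](O)([OH:3])[CH3:4]`, the two products, `C[C:5](O)=[O:3]` and `CC[C:2](O)([OH:8])[CH3:4]`, and which bonds change. It saw no number of the calculation. From the drawings anyone can read the following. C4 is a methyl carbon bonded to C5 in the reactant and to C2 in the product. H3 sits on O3 in the reactant and on O8 in the product. C4-C2 forms and H3-O8 forms, while C5-C4 breaks and O3-H3 breaks. C5-O3 rises to a double bond, and C2-O8 drops to a single bond. The reacting atoms form a ring of six atoms at the transition state.

Now the reasoning. The forecaster argued that a geminal diol and a carboxylic acid stand on both sides, differing only in ethyl against methyl. It reasoned that this near symmetry should make the transition state central. The forecaster thought that handing a methyl group from one carbon to another would be costly, because the carbon would have to bridge both centres with poor overlap. It reasoned that the acid carbonyl would be a weak electrophile. The forecaster judged that the two oxygen substituents on the donor carbon would help somewhat. The barrier was therefore expected to be very high. The forecaster pictured the methyl group about equally distant from the two carbons, and both partial carbon-carbon bonds should then be long. The forecaster assumed that the proton would move with much greater ease than the methyl group and would be shared between the two oxygens.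

The RGD1 data set gives the saddle point and the energies: electronic energies at B3LYP-D3/TZVP in the gas phase, each side as the set optimised it, each molecule on its own. Ours, on the set's geometries, are the bond orders (Wiberg, IAO basis) and the IAO charges, at B3LYP-D3(BJ)/def2-SVP. The set assigned the saddle point to this reaction with a trained classifier, and it reports no path followed from it at a DFT level.

Take the geometry of the ring before the energies. For the breaking carbon-carbon bond the optimised saddle point has C5-C4 measuring 2.45 Å at the transition state. The forecast of 2.15 Å for C5-C4 came out 0.30 Å too short. Its new counterpart appears as C4-C2 measuring 2.35 Å. Turning to the proton, the calculation finds O3-H3 measuring 1.01 Å and H3-O8 measuring 1.63 Å. On the distance to the receiving oxygen, the forecast of 1.20 Å for H3-O8 came out 0.43 Å too short.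

How far has each bond come? The bond orders speak to that: C5-C4 stands at 73% of its change in bond order, and C4-C2 stands at 37% of its change in bond order. For the two bonds to hydrogen, O3-H3 stands at 20% of its change in bond order, and H3-O8 stands at 17% of its change in bond order. Over the whole ring, the four forming and breaking bonds have made 37% of their change in bond order on average. As to where the saddle point lies between the two sides, the blind forecast that the transition state would be central does not hold: the saddle point is early.

The energies remain. The balance of the two sides is a reaction energy that comes to 6.2 kcal/mol. The way back has a reverse barrier of 57.8 kcal/mol above the separate products. In the forward direction the computed result is a barrier above the separate reactants that comes to 64.0 kcal/mol. The blind forecast of 85.0 kcal/mol for the barrier came out 21.0 kcal/mol too high.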